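The problem as it is set: `C[C:5](=O)[N:4](O)[N:8](C)[NH2:1]>>C/[N:8]=[N:4]\O.C[C:5](=O)[NH2:1]`. How high is the barrier of this step, and how long are C5-N1, N4-C5 and N8-N1 at the transition state? For the convention of the answer, energies are given in electronic energy at B3LYP-D3/TZVP in the gas phase, unless something else is named, and a barrier is counted from the reactant as the data set optimised it on its own. The energies are the RGD1 data set's own, at B3LYP-D3/TZVP; the set assigned the saddle point to this reaction with a trained classifier and reports no path followed from it at a DFT level; bond orders and charges are ours, at B3LYP-D3(BJ)/def2-SVP on the data set's geometries.

Which bonds change? In the reactant `C[C:5](=O)[N:4](O)[N:8](C)[NH2:1]` the acetyl carbon C5 is bonded to N4, which also carries a hydroxyl group. N4 is bonded to N8, which carries a methyl group, and N8 is bonded to the amino nitrogen N1. In the products the acetyl group stands on N1, as `C[C:5](=O)[NH2:1]`, and the two inner nitrogens remain as `C/[N:8]=[N:4]\O`. So C5-N1 forms, N4-C5 breaks and N8-N1 breaks. N4-N8, drawn single in the reactant, rises to a double bond in the product.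

What kind of transition state is this? C5, N4, N8 and N1 are the reacting atoms, and joining C5 to N1 closes them into a ring of four atoms.

How high should the barrier be? The forecaster reasoned that a four-centre arrangement would force poor orbital overlap, so that the climb should be costly. It thought that the weakness of the single bonds between nitrogens would soften this, and that the new double bond between nitrogens should add driving force. The calculation gives a 45.7 kcal/mol barrier in electronic energy at B3LYP-D3/TZVP in the gas phase (above the reactant as the data set optimised it on its own). On the height of the climb, the blind forecast of 33.0 kcal/mol for the barrier in electronic energy at B3LYP-D3/TZVP in the gas phase (above the reactant as the data set optimised it on its own) came out 12.7 kcal/mol too low.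

What lies on the product side? The calculation gives a reaction energy of -24.4 kcal/mol in electronic energy at B3LYP-D3/TZVP in the gas phase (between the molecules of the two sides, each as the data set optimised it on its own). For the way back it gives a 70.1 kcal/mol reverse barrier in electronic energy at B3LYP-D3/TZVP in the gas phase (above the separate products, each as the data set optimised it on its own).

How long is the new bond at the saddle point? The forecaster argued that N1 would have to engage the carbonyl carbon while the acyl-nitrogen bond still holds, so that the bonding of N1 to C5 should be far advanced. On the length of the new bond, the blind forecast of 1.85 Å for C5-N1 at the transition state came out 0.17 Å too long.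

How long is the old bond to the acetyl carbon? The forecaster pictured a tetrahedral-like carbon, one that would keep N4 until N1 has bonded. It therefore expected this bond to be stretched only a little beyond an amide bond. On that length, the forecast of 1.65 Å for N4-C5 came out 0.09 Å too short, which counts as a hit.

How do the three lengths stand side by side? The calculated saddle point shows C5-N1 at 1.68 Å and N4-C5 at 1.74 Å and N8-N1 at 1.78 Å.

How far has each bond changed? For what follows, bond orders are Wiberg bond orders in the IAO basis and charges are IAO charges, at B3LYP-D3(BJ)/def2-SVP on the data set's geometries. On the share of each: C5-N1 has made 56% of its change in bond order at the transition state, N4-C5 has made 50% of its change in bond order, and N8-N1 has made 39% of its change in bond order. The bond between the inner nitrogens shows an N4-N8 bond order of 1.30. On the position of the saddle point, the transition state is central.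

Answer: a barrier of 45.7 kcal/mol in electronic energy at B3LYP-D3/TZVP in the gas phase (above the reactant as the data set optimised it on its own); C5-N1 at 1.68 Å and N4-C5 at 1.74 Å and N8-N1 at 1.78 Å at the transition state.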